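`CC(=O)[C:9]#[N+:3][O-:6].c1coc([CH:4]=[CH2:1])n1`

Take the bonds that have to be made, C9-C1 and O6-C4, and find their atoms in the reaction as drawn: `CC(=O)[C:9]#[N+:3][O-:6].c1coc([CH:4]=[CH2:1])n1>>CC(=O)[C:9]1=[N:3][O:6][C@H:4](c2ncco2)[CH2:1]1`. As drawn, from left to right, this step is a 1,3-dipolar cycloaddition of a nitrile oxide to an alkene.

What is the first molecule? It is a nitrile oxide with an acetyl group on its carbon: C9 carries that group, a triple bond joins C9 to N3, and N3 carries O6, with a formal positive charge on N3 and a formal negative charge on O6. And the second? It is an oxazole ring with a vinyl group on the ring carbon that lies between the ring oxygen and the ring nitrogen. C4 is the vinyl carbon attached to the ring, and C1 is the methylene end. The new bond C9-C1 ties the nitrile oxide carbon to that methylene end, and the new bond O6-C4 ties the oxygen to the ring-bearing carbon. C1-C4 drops to a single bond. C9-N3 is a double bond in the product, which carries no formal charges. What do you find there? A five-membered ring runs C9, N3, O6, C4, C1, and C4 is drawn as a stereocentre.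

No structure was relaxed in a solvent model: each such model acts on the gas-phase geometries as they are; barriers are told in electronic energy, at B3LYP-D3(BJ)/def2-SVP; barriers are heights above the separated molecules. The barrier of this step is 5.6 kcal/mol in the gas phase, 6.0 kcal/mol in a conductor-like polarizable continuum model of toluene; that makes a shift of +0.4 kcal/mol. Taking the 1,540 counted steps of the class together, the shift of the barrier has +0.9 kcal/mol as its median and +0.5 kcal/mol to +1.5 kcal/mol as the span of eight in ten; this step, itself counted, lies below that span. When a further step of the class is taken up, the barrier in the gas phase plus 0.9 kcal/mol serves as the estimate of the one in the conductor-like model of toluene; the margin that goes with the estimate is 0.6 kcal/mol, the farthest that the span runs from its median; no error of a continuum model is in that margin, only the spread of the shift; more than half of the median shift is margin here (0.6 kcal/mol of 0.9 kcal/mol): the direction carries to a further step, the size much less so. Taking this step as the case, 5.6 kcal/mol plus 0.9 kcal/mol is 6.5 kcal/mol; the barrier computed in the conductor-like model of toluene is 6.0 kcal/mol; the two lie 0.5 kcal/mol apart, inside the margin; had nothing been added, only 0.4 kcal/mol would lie between the two: this step is served better without the rule; the margin goes by the span's longer side, so a step past the end that lies nearer the median may still be inside it.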